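On seeing the two structures, the forecaster thought of the cyano group on the alkene. The step as drawn is `C=C/[CH:5]=[N+:3](\C)[CH2-:6].C[C:4](CC#N)=[CH2:1]>>C=C[C@@H:5]1[N:3](C)[CH2:6][CH2:1][C@:4]1(C)CC#N`. The step drawn here, read from left to right, is a 1,3-dipolar cycloaddition of an azomethine ylide to an alkene. Partner A is `C=C/[CH:5]=[N+:3](/[CH2-:6])C`, which bears N3, C5 and C6, and partner B is `[CH2:1]=[C:4](C)CC#N`, which bears C1 and C4.

The drawing can be read without any calculation. C5 carries the vinyl group and is joined to N3, which also bears a methyl group and C6. C1 and C4 are the two ends of the double bond of partner B, and C4 carries a methyl group and the cyanomethyl arm. Two bonds form, C5-C4 and C6-C1, and they close a five-membered ring. C5-N3 and C4-C1 each drop to a single bond.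

The forecaster reasoned that the cyano group stood one saturated carbon away from C4 and, mistakenly, that the group could pull no electron density out of the double bond (the saturated carbon blocks conjugation, but an inductive pull remains). It judged the alkene to be unactivated. It reasoned that conjugation with the vinyl group would make the ylide a slightly less eager dipole. The barrier should then lie above that of an ylide adding to an alkene with an acceptor, and well below what a thermal closure of two unpolarized partners would need. The forecaster argued that C6 and C1 were bare methylene ends, and that C6-C1 should form easily and be the shorter contact. It expected C5-C4 to be noticeably longer because C5 carried a vinyl group and C4 two further substituents. Bond formation should be limited at the transition state, and the geometry should stand closer to the separated reactants than to the product.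

What has to be known first? Is there anything between the two ends of the path? The path has a single stage. The saddle point on it has a single imaginary frequency of 322i cm-1.

Next, how close have the reacting carbons come? The optimised structure has C5-C4 at 2.64 Å at the transition state. The forecast of 2.45 Å for C5-C4 is 0.19 Å shorter than the calculated value. The other contact stands at C6-C1 at 2.25 Å. The forecast of 2.20 Å for C6-C1 is 0.05 Å shorter than the calculated value and counts as a hit. The yardstick is the closed ring, with C5-C4 at 1.60 Å at the product end of the path and C6-C1 at 1.54 Å. And which contact carries the motion of the saddle point? C5-C4 makes up 23% of the stretching of the two forming bonds in the imaginary mode, and C6-C1 makes up 77% of the stretching of the two forming bonds in the imaginary mode.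

A distance alone says little about bonding, so a second measure is needed. By bond order is meant the Wiberg bond order in the IAO basis, by charge the IAO charge, at B3LYP-D3(BJ)/def2-SVP. The new contacts stand with C5-C4 with a bond order of 0.19 at the transition state and C6-C1 with a bond order of 0.35. The bonds already present show C5-N3 with a bond order of 1.27, C4-C1 with a bond order of 1.58 and N3-C6 with a bond order of 1.31. How far has each new bond travelled? C5-C4 has made 19% of its change in bond order, and C6-C1 has made 33% of its change in bond order. The two forming bonds have made 26% of their change in bond order on average, and the calculation reports a synchronicity of 0.74 at the transition state. Where on the path does that place the saddle point? The blind forecast that the transition state would be early holds: this is an early transition state.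

Which frontier pairing is the narrower one? The gap from the HOMO of partner A to the LUMO of partner B at B3LYP-D3(BJ)/def2-SVP, 4.1 eV, is smaller than the gap from the HOMO of partner B to the LUMO of partner A at B3LYP-D3(BJ)/def2-SVP, 6.5 eV. How much charge crosses between the partners? Partner A has given up 0.12 e of charge at the transition state, and partner B has taken up 0.12 e of charge at the transition state.

That leaves the energies. Here the level is ωB97M-V/def2-TZVP//B3LYP-D3(BJ)/def2-SVP in the gas phase, energies are told in electronic energy and a barrier is measured from the complex of the two partners, save where something else is named. What does it cost to bend the partners into shape? The electronic distortion energy of partner A at B3LYP-D3(BJ)/def2-SVP in the gas phase, 6.9 kcal/mol, and that of partner B, 7.0 kcal/mol, are about the same. Against that cost stands an electronic interaction energy of -21.2 kcal/mol between the two distorted partners at the transition state at B3LYP-D3(BJ)/def2-SVP in the gas phase. What waits at the end of the path? The calculation gives a reaction energy that comes to -53.2 kcal/mol in electronic energy between the minima at the two ends of the path at ωB97M-V/def2-TZVP//B3LYP-D3(BJ)/def2-SVP in the gas phase. And how high is the saddle point, and does the answer hold across methods? The barrier in electronic energy above the complex of the two partners in the gas phase, always with the saddle point and the minima on both sides as optimised at B3LYP-D3(BJ)/def2-SVP, comes to 5.1 kcal/mol at B3LYP-D3(BJ)/def2-SVP, 4.8 kcal/mol at M06-2X/6-31G(d), 5.0 kcal/mol at PBE0-D3(BJ)/def2-TZVP, 8.1 kcal/mol at ωB97X-D/def2-TZVP and 7.0 kcal/mol at ωB97M-V/def2-TZVP. The blind forecast of 14.0 kcal/mol for the barrier in electronic energy above the complex of the two partners at ωB97M-V/def2-TZVP//B3LYP-D3(BJ)/def2-SVP in the gas phase lies 7.0 kcal/mol over the calculated value.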